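`CCc1ccc([C:2]2=[CH:8][C:4](=[O:1])[C:6](=[O:7])[N:10]2C)cc1`

The bonds that have to be broken are N10-C6 and C6-C4 of the reaction `CCc1ccc([C:2]2=[CH:8][C:4](=[O:1])[C:6](=[O:7])[N:10]2C)cc1>>CCc1ccc(/[C:2]([CH:8]=[C:4]=[O:1])=[N:10]\C)cc1.[C-:6]#[O+:7]`. The step drawn here, read from left to right, is a loss of carbon monoxide from a pyrrole-2,3-dione to an imidoylketene.

The reactant `CCc1ccc([C:2]2=[CH:8][C:4](=[O:1])[C:6](=[O:7])[N:10]2C)cc1` is a five-membered ring of N10, C2, C8, C4 and C6. N10 carries a methyl group and is bonded to both C2 and C6. C2 carries a phenyl ring with an ethyl group in the para position, and it is joined to C8 by the one carbon-carbon double bond of the ring. C8 bears a hydrogen atom. C4 and C6 are neighbouring carbonyl carbons: C4 bears O1, and C6 bears O7. C6 has three bonded neighbours, N10, C4 and O7, and two of these links are the bonds that break. The unit of C6 and O7 leaves the ring as carbon monoxide, `[C-:6]#[O+:7]`, where C6-O7 rises to a triple bond, drawn with a formal negative charge on C6 and a formal positive charge on O7. No bond forms between atoms that were apart in the reactant; every remaining change lies on a bond already present. The other product, `CCc1ccc(/[C:2]([CH:8]=[C:4]=[O:1])=[N:10]\C)cc1`, is an open chain. In it, N10-C2 rises to a double bond, C4-C8 rises to a double bond, and C8-C2 drops to a single bond. N10 is now an imine nitrogen with two bonded neighbours, C2 and its methyl carbon. C4 is now a ketene carbon, doubly bonded to both C8 and O1.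

Both barriers are electronic energies in the gas phase, counted from the reactant at its lowest located minimum, on geometries from B3LYP-D3(BJ)/def2-SVP. This step's barrier reads 45.7 kcal/mol at B3LYP-D3(BJ)/def2-SVP and 41.1 kcal/mol at B3LYP-D3(BJ)/def2-TZVP, a move by -4.6 kcal/mol. Its class, 125 steps computed alike, has a median of -5.1 kcal/mol for that change, with eight of ten from -5.6 kcal/mol to -4.6 kcal/mol: this step lies at the upper edge of that span. Add the class's median to a barrier at B3LYP-D3(BJ)/def2-SVP: in eight of ten or more of these steps the sum lay within 0.5 kcal/mol of the barrier at B3LYP-D3(BJ)/def2-TZVP; on a next step of the class allow for as much. This step's own sum, 40.6 kcal/mol, misses its barrier at B3LYP-D3(BJ)/def2-TZVP by 0.5 kcal/mol: within the allowance; taken as it is, the barrier at B3LYP-D3(BJ)/def2-SVP misses that at B3LYP-D3(BJ)/def2-TZVP by 4.6 kcal/mol; this step is itself among the 125 steps counted.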